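I start with the drawing: `c1ccc([C:8]2=[CH:4]C[CH:6]=[CH:9]2)cc1.FC[CH:2]=[O:5]>>FC[C@@H:2]1[C@H:6]2C[C@H:4]([C:8](c3ccccc3)=[CH:9]2)[O:5]1`. The phenyl group sits on C8, in the five-membered ring of the diene. C8 is bonded to C4 and to C9. C4 and C6 are the ends of the diene, and a methylene carbon links them on the far side of the ring. In the aldehyde, a fluoromethyl group sits on C2, the carbonyl carbon, and O5 is the carbonyl oxygen. I count two bonds that must form: C6-C2 and C4-O5. As drawn, from left to right, this step is a hetero-Diels-Alder reaction of a diene with a heterodienophile. The transition state is endo, and its reacting atoms form a ring of six atoms.

What should the barrier be? The forecaster reasoned that a carbonyl group would be a poorer partner than an alkene for a neutral diene. The fluoromethyl group should make C2 more electrophilic and should help a little. The phenyl group should enrich the diene, but the forecaster argued that C4 would be the most nucleophilic end. The forecaster judged the pairing of C6 with C2 to be the electronically less preferred one. The forecaster reasoned that the locked ring would spare the diene a conformational penalty.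

And the overall energy? The forecaster reasoned that two pi bonds would become two sigma bonds in a favourable trade. It thought the bicyclic product would give some of that back, and it reasoned that the phenyl group would lose part of its conjugation.

Now I need energies. The level is ωB97M-V/def2-TZVP//B3LYP-D3(BJ)/def2-SVP in the gas phase, the energies are given in electronic energy and a barrier is counted from the separated molecules, unless something else is named. I put the saddle point at a barrier that comes to 15.6 kcal/mol in electronic energy above the separated molecules at ωB97M-V/def2-TZVP//B3LYP-D3(BJ)/def2-SVP in the gas phase. The blind forecast of 27.0 kcal/mol for the barrier in electronic energy above the separated molecules at ωB97M-V/def2-TZVP//B3LYP-D3(BJ)/def2-SVP in the gas phase proved 11.4 kcal/mol too high.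

Next I move the zero. The minimum at the reactant end of the path is the complex, and from it I get a barrier that comes to 22.6 kcal/mol in electronic energy above the complex of the two partners at ωB97M-V/def2-TZVP//B3LYP-D3(BJ)/def2-SVP in the gas phase. Counted from the complex of the two partners the barrier in electronic energy at B3LYP-D3(BJ)/def2-SVP in the gas phase is 10.0 kcal/mol higher than counted from the separated molecules. The depth of the complex is no sharp number here: in a double-zeta basis close partners borrow each other's basis functions, and that lowers both the complex and the transition state by a few kcal/mol against the separated molecules.

I turn to the method next, and I keep the geometries fixed. On the geometries optimised at B3LYP-D3(BJ)/def2-SVP, the saddle point's and those of the minima on both sides, the barrier in electronic energy above the separated molecules in the gas phase comes to 11.6 kcal/mol at B3LYP-D3(BJ)/def2-SVP, 10.6 kcal/mol at B3LYP-D3(BJ)/6-31G(d), 8.8 kcal/mol at PBE0-D3(BJ)/def2-SVP and 15.6 kcal/mol at ωB97M-V/def2-TZVP. With B3LYP-D3(BJ)/def2-SVP as the reference, PBE0-D3(BJ)/def2-SVP//B3LYP-D3(BJ)/def2-SVP gives a barrier, counted from the separated molecules, that is 2.8 kcal/mol lower, in electronic energy in the gas phase.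

Last comes where the step leads. The step has a reaction energy of -16.4 kcal/mol in electronic energy between the separate, relaxed molecules of the two sides at ωB97M-V/def2-TZVP//B3LYP-D3(BJ)/def2-SVP in the gas phase. The blind forecast of -18.0 kcal/mol for the reaction energy in electronic energy between the separate, relaxed molecules of the two sides at ωB97M-V/def2-TZVP//B3LYP-D3(BJ)/def2-SVP in the gas phase proved 1.6 kcal/mol too low, which counts as a hit. The path has a reaction energy of -9.4 kcal/mol in electronic energy between the minima at the two ends of the path at ωB97M-V/def2-TZVP//B3LYP-D3(BJ)/def2-SVP in the gas phase. I also write down a reaction energy of -5.0 kcal/mol in electronic energy between the minima at the two ends of the path at B3LYP-D3(BJ)/def2-SVP in the gas phase.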